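The question is this: for the step `C[N+:6](=[CH2:1])[CH2-:4].CCC[CH:2]=[CH2:5]>>CCC[C@H:2]1[CH2:4][N:6](C)[CH2:1][CH2:5]1`, how high is the barrier, how long are the forming bonds at the transition state, and where does that transition state lie on the path?

The forecaster could see the structures, the bonds that change and what was asked, and it could see no number of the calculation. As drawn, from left to right, this step is a 1,3-dipolar cycloaddition of an azomethine ylide to an alkene. Partner A is `[CH2:1]=[N+:6]([CH2-:4])C`, which bears C1, C4 and N6, and partner B is `[CH2:5]=[CH:2]CCC`, which bears C2 and C5.

The drawings give the following. Partner A is a chain of C1, N6 and C4, with a methyl group and a formal plus charge on N6 and a formal minus charge on C4. Partner B has a propyl chain on C2, and C5 is a bare methylene end. C1-C5 forms and C4-C2 forms. C5-C2 drops to a single bond, and C1-N6 drops to a single bond. The drawn product has a ring of five atoms: C2, C4, N6, C1 and C5.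

The forecaster reasoned that partner A should be a high-lying dipole, since it saw only a methyl group on N6 and no stabilizing group on C1 or C4. It expected such a dipole to react readily with partner B. It judged that the propyl group should neither activate nor strongly retard the alkene. From this the forecaster inferred a definite barrier above the complex of the two partners. The forecaster expected C1-C5 to be noticeably shorter than C4-C2 at the transition state, with a definite length guessed for each. It reasoned that C5 should be the more accessible carbon, and it expected the bond to C2 to lag because that bond would have to approach the carbon with the propyl group. It reasoned that a strongly exothermic step should have an early transition state, with both new bonds still long.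

The answer now moves to the calculation, and the first thing to establish is what kind of path connects the partners to the product. The saddle point has a single imaginary frequency of 264i cm-1, and the path runs in one stage.

Next comes the height of the step. Unless something else is named, an energy here is an electronic energy at ωB97M-V/def2-TZVP on geometries from B3LYP-D3(BJ)/def2-SVP in the gas phase and a barrier is counted from the complex of the two partners. The climb from the complex comes out as a barrier of 4.0 kcal/mol at ωB97M-V/def2-TZVP//B3LYP-D3(BJ)/def2-SVP in the gas phase, in electronic energy, above the complex of the two partners. The blind forecast of 6.5 kcal/mol for the barrier in electronic energy above the complex of the two partners at ωB97M-V/def2-TZVP//B3LYP-D3(BJ)/def2-SVP in the gas phase lies 2.5 kcal/mol over the calculated value.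

The next item is how the energy divides at the saddle point geometry. Reshaping partner A costs an electronic distortion energy of partner A of 5.3 kcal/mol at B3LYP-D3(BJ)/def2-SVP in the gas phase. Reshaping partner B costs an electronic distortion energy of partner B of 4.3 kcal/mol at B3LYP-D3(BJ)/def2-SVP in the gas phase. The contact of the two is worth an electronic interaction energy of -12.2 kcal/mol between the two distorted partners at the transition state at B3LYP-D3(BJ)/def2-SVP in the gas phase. For the whole step the calculation has a reaction energy of -66.5 kcal/mol at ωB97M-V/def2-TZVP//B3LYP-D3(BJ)/def2-SVP in the gas phase, in electronic energy, between the minima at the two ends of the path.

Now the two forming bonds, one at a time. The optimised structure has C1-C5 at 2.51 Å at the transition state. The forecast of 2.20 Å for C1-C5 is 0.31 Å shorter than the calculated value. The second forming bond stands at C4-C2 at 2.48 Å. The forecast of 2.40 Å for C4-C2 is 0.08 Å shorter than the calculated value and counts as a hit. The finished ring has C1-C5 at 1.54 Å at the product end of the path and C4-C2 at 1.57 Å.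

The last item is where the transition state lies on the path, and that takes bond orders and charges. Bond orders are Wiberg bond orders in the IAO basis and charges are IAO charges, at B3LYP-D3(BJ)/def2-SVP. Between the partners, partner A has given up 0.12 e of charge at the transition state, and partner B has taken up 0.12 e of charge at the transition state. The new bonds show a bond order of 0.25 for C1-C5 at the transition state and a bond order of 0.25 for C4-C2. The bonds of the partners show a bond order of 1.34 for C1-N6, a bond order of 1.69 for C5-C2 and a bond order of 1.33 for N6-C4. On average the two forming bonds stand at 22% of their change in bond order, and at the transition state, C4-C2 and C1-C5 are about equally far along. On the position of the saddle point along the path, the blind forecast that the transition state would be early holds: the transition state is early.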